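Question: what does this step make of its two molecules, and where does it stand in its class? Answer: in `O=c1o[cH:8][cH:9][cH:3][cH:7]1`, a six-membered ring, the ring oxygen is bonded to C8 and the carbonyl carbon to C7, while C9 and C3 lie between C8 and C7 and each carry one hydrogen. In `N#CC[CH:4]=[CH2:1]`, a cyanomethyl group stands on C4, and C1 is the methylene end of the double bond C4-C1. The step as drawn is `O=c1o[cH:8][cH:9][cH:3][cH:7]1.N#CC[CH:4]=[CH2:1]>>N#CC[C@H:4]1[C@@H:7]2C(=O)O[C@@H:8]([CH:9]=[CH:3]2)[CH2:1]1`. As drawn, from left to right, this step is a Diels-Alder reaction of a 2-pyrone with an alkene. Two bonds form: C7-C4 and C8-C1. C4-C1 drops to a single bond. C7-C3 and C9-C8 each drop to a single bond, and C3-C9 rises to a double bond. No bond breaks as drawn, and no atom leaves either molecule. The product `N#CC[C@H:4]1[C@@H:7]2C(=O)O[C@@H:8]([CH:9]=[CH:3]2)[CH2:1]1` is one bicyclic lactone that holds every atom of both reactants. C7 and C8 are its bridgeheads, linked by three bridges of two atoms each: C4 and C1; C3 and C9; the carbonyl carbon and the ring oxygen. C7 now bears C4, and C8 bears the methylene carbon C1. The drawing fixes the configuration at C4, C7 and C8. All energies are electronic energies in the gas phase; a reaction energy is the difference between the separate, relaxed molecules of the two sides; one set of geometries, optimised at B3LYP-D3(BJ)/def2-SVP, serves both levels. This step's reaction energy is -26.7 kcal/mol at B3LYP-D3(BJ)/def2-SVP and -20.3 kcal/mol at B3LYP-D3(BJ)/def2-TZVP; the shift is +6.4 kcal/mol. Within the class, over 317 counted steps, the same change of level shifts the reaction energy by +7.0 kcal/mol in the median, by +6.2 kcal/mol to +8.4 kcal/mol in eight of ten; this step, one of those counted, lies inside that span. Given a further step of the class, add 7.0 kcal/mol to its reaction energy at B3LYP-D3(BJ)/def2-SVP to estimate the one at B3LYP-D3(BJ)/def2-TZVP, with a margin of 1.4 kcal/mol, as far as that span reaches from the median; what the margin covers is the shift's spread among the counted steps, not the error of either level. On this step: -26.7 kcal/mol plus 7.0 kcal/mol gives -19.7 kcal/mol; at B3LYP-D3(BJ)/def2-TZVP the calculation gives -20.3 kcal/mol, a gap of 0.6 kcal/mol, inside the margin. B3LYP-D3(BJ)/def2-TZVP puts this step's reaction energy too high: on the same geometries ωB97M-V/def2-TZVP gives -30.9 kcal/mol.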